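You are looking at `C/[N:2]=[C:9](\C(F)(F)F)[CH-:1][N+:8]#[C:6]c1ccccc1Cl>>C[n:2]1[c:9](C(F)(F)F)[cH:1][n:8][c:6]1-c1ccccc1Cl`, and the bond to make is C6-N2, with none to break. As drawn, from left to right, this step is a ring closure of a C-imidoyl nitrile ylide to an imidazole. What is the reactant, atom by atom? It is one open chain, running C6, N8, C1, C9, N2, and it carries two formal charges: N8 is drawn with a plus charge and its neighbour C1 with a minus charge. What stands at the C6 end of that chain? C6 has a triple bond to N8 and a single bond to an ortho-chlorophenyl group. And at the other end? N2 bears a methyl group and has a double bond to C9. C9 carries a trifluoromethyl group and has a single bond to C1, and C1 holds one hydrogen. Which other bonds have to change in the drawing? C9-N2 drops to a single bond. C1-C9 rises to a double bond. C6-N8 drops to a double bond. What do you find that is new in `C[n:2]1[c:9](C(F)(F)F)[cH:1][n:8][c:6]1-c1ccccc1Cl`? You find a five-membered ring with two nitrogens, closed by C6-N2, and you find both formal charges gone. N2 now has three single bonds, to the methyl group, to C9 and to C6, while C6 keeps its ortho-chlorophenyl group and has N2 as a new neighbour.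

In the steps of this class one molecule passes through the saddle point; either barrier is a height above the reactant at its lowest located minimum; energies, harmonic frequencies and geometries are from B3LYP-D3(BJ)/def2-SVP, the gas ideal, 1 atm, 298.15 K. Zero-point energy, thermal enthalpy and entropy all change on the way up; the first two changes, and minus the temperature times the third, make the electronic barrier a free energy of activation. The electronic barrier of this step, 1.1 kcal/mol, becomes 2.3 kcal/mol in free energy: the correction amounts to +1.2 kcal/mol. A lone molecule gives up neither its translation nor much of its rotation on the way up, so the entropy term stays small: +1.9 kcal/mol. 77 steps counted for the class: a median correction of +0.6 kcal/mol, four in five between +0.1 kcal/mol and +1.2 kcal/mol; this step's correction lies at the upper end of that range. To estimate a further step of this class, add 0.6 kcal/mol to its electronic barrier and expect to be within 0.6 kcal/mol, as for at least four in five counted steps. Tried on this step: 1.1 kcal/mol and 0.6 kcal/mol add up to 1.7 kcal/mol; the calculation gives 2.3 kcal/mol: 0.6 kcal/mol off, inside the margin.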